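Study notes, one step. Groups come straight off the drawing of `c1(c(c(ccc1)C)NC(/N=N/c1[c:9]([O-:4])[nH]c2c1cccc2)=O)C.c1cc(ccc1[CH2:3][Br:5])F>>c1ccc2[nH][c:9](c(c2c1)/N=N/C(=O)Nc1c(C)cccc1C)[O:4][CH2:3]c1ccc(cc1)F.[Br-:5]`. In the substrate, O4 carries the formal negative charge and sits on C9. C9 belongs to a five-membered ring, bonded to a ring nitrogen bearing hydrogen and to the ring carbon that carries the azo group. Beyond the azo group comes a carbonyl carbon, bonded to a nitrogen that bears a dimethylphenyl ring. In the fluorobenzyl bromide, C3 is a methylene carbon with Br5 on one side and a ring with a para fluorine on the other.

As drawn, the step is a substitution of halide by an aryloxide.

One bond forms, O4-C3, and one breaks, C3-Br5.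

The forecaster reasoned that the charge on O4 would spread through C9 into the ring and on into the azo group and carbonyl. It reasoned that O4 would have to draw charge back to attack, which should raise the barrier. The forecaster thought that the ring on C3 would stabilise the transition state in the opposite sense. It expected the attraction between the two partners to add to the climb. The forecaster concluded that the spread of charge would push the barrier up. The forecaster expected a transition state near the middle or slightly late, with both partial bonds fairly long. It expected C3-Br5 to stretch well beyond its normal length and O4-C3 to stay well beyond its product length.

Now the geometries. The reactant side has a C3-Br5 distance of 1.97 Å at the start of the path, and the product side has O4-C3 of length 1.45 Å at the product end of the path. The saddle point shows an O4-C3 length of 1.97 Å and C3-Br5 at 2.54 Å in the transition structure. Concerning the forming bond, the forecast of 2.00 Å for O4-C3 lay 0.03 Å too long. The guess of 2.38 Å for C3-Br5 lay 0.16 Å too short.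

Next, the bonding at that saddle point. GFN2-xTB supplied both the charges and the Wiberg bond orders. The calculated structure carries O4-C3 with a bond order of 0.33 at the saddle beside C3-Br5 with a bond order of 0.45. Which partner gives up charge? The substrate has given up charge at the transition state, and the fluorobenzyl bromide has taken up charge at the saddle point.

How high is the climb?

Behind both energies and geometries stands OrbMol v2 (a neural network potential).

The zero is the partners' complex, in gas-phase electronic energy, save where noted. The climb comes out as a 21.4 kcal/mol barrier. The blind forecast of 17.0 kcal/mol for the barrier ended up 4.4 kcal/mol too low. A single initial conformer lies behind the barrier. The potential was fitted to ωB97M-V/def2-TZVPD.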